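`CC[C@:2]12O[C@H:3]([CH:4]=[CH:1]1)[C:5](C(F)(F)F)=[C:9]2C(F)(F)F>>CC[c:2]1o[cH:3][c:5](C(F)(F)F)[c:9]1C(F)(F)F.[CH:1]#[CH:4]`

`Fc1cccc([C@:2]23O[C@H:3]([CH:4]=[CH:1]2)[C:5](C(F)(F)F)=[C:9]3C(F)(F)F)c1>>Fc1cccc(-[c:2]2o[cH:3][c:5](C(F)(F)F)[c:9]2C(F)(F)F)c1.[CH:1]#[CH:4]`

Each of the two reactions drawn here, read from left to right, is a retro-Diels-Alder loss of an alkyne from a 7-oxanorbornadiene to a furan.

The one change between the two structures is the group on C2: an ethyl group in the ethyl member, a 3-fluorophenyl group in the 3-fluorophenyl member. Everything else in the two reactants is drawn alike. Each is a bicyclic ether: a six-membered carbocycle of C1, C2, C9, C5, C3 and C4, spanned by an oxygen bridge between the bridgehead carbons C2 and C3. C1 and C4, each bearing hydrogen, form one alkene bridge; C5 and C9 form the other, and each of these two carries a trifluoromethyl group. In both members C2-C1 and C3-C4 break, and no new bond forms between atoms that were unconnected. The remaining changes as drawn are changes of bond order: C4-C1 rises to a triple bond, C2-C9 and C5-C3 each rise to a double bond, and C9-C5 drops to a single bond. The varied group stands directly on C2, an atom that loses a bond. It is attached through the methylene end of the ethyl group or through a carbon of the aryl ring, with fluorine at the meta position to that carbon. C3, the other bridgehead, bears hydrogen. The oxygen bridge stays in place and becomes the ring oxygen of the furan, whose ring consists of that oxygen with C2, C9, C5 and C3. The products are this furan, which keeps the varied group on C2 and the trifluoromethyl groups on C5 and C9, and ethyne, made of C1 and C4.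

The two barriers have one kind of zero: the reactant at its lowest located minimum; the numbers compared are electronic energies in the gas phase; no structure is optimised anew for either level: the geometries are those of B3LYP-D3(BJ)/def2-SVP; two barriers that lie 1.0 kcal/mol or less apart count as too close to call.

For the ethyl member the barrier at B3LYP-D3(BJ)/def2-SVP is 35.2 kcal/mol, for the 3-fluorophenyl member it is 34.0 kcal/mol, a gap of 1.2 kcal/mol with the 3-fluorophenyl member as the lower.

The ethyl member comes to a barrier of 39.8 kcal/mol at ωB97M-V/def2-TZVP, the 3-fluorophenyl member to one of 39.8 kcal/mol: the two are the same to the tenth, too close to call.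

The ethyl member's barrier moves by +4.6 kcal/mol from B3LYP-D3(BJ)/def2-SVP to ωB97M-V/def2-TZVP, the 3-fluorophenyl member's by +5.8 kcal/mol; the gap between the two, counted as the 3-fluorophenyl member's barrier less the ethyl member's, changes from -1.2 kcal/mol to 0.0 kcal/mol, by 1.2 kcal/mol.

With 202 pairs of 157 reactions of this class counted, 5.6 kcal/mol is the median size of a barrier's move and 0.4 kcal/mol that of a gap's; eight of ten gaps move by 0.9 kcal/mol or less; 95 of the pairs have a gap that is called at B3LYP-D3(BJ)/def2-SVP: at ωB97M-V/def2-TZVP the order is kept in 73 of these, turned round in none and too close to call in 22; the count holds this pair too.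

As for a further pair of this class, the gap at ωB97M-V/def2-TZVP is estimated as the gap at B3LYP-D3(BJ)/def2-SVP, plus or minus 0.9 kcal/mol in eight cases of ten; against a gap's 0.4 kcal/mol, a barrier's own median move is 5.6 kcal/mol: twice as much or more; the 0.9 kcal/mol comes from the spread of the gaps' moves and holds nothing of the error of either level.

The gap of this pair moves by 1.2 kcal/mol, which lies beyond the 0.9 kcal/mol of eight in ten; the order of the two is called at B3LYP-D3(BJ)/def2-SVP and too close to call at ωB97M-V/def2-TZVP.

How often such an estimate holds was counted on some computed cases of the class; for further cases it may hold less often.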